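A: Begin with what the forecaster had to work from. It saw the open chain `N/[CH:9]=[CH:8]/[CH:4]=[C:1]=O`, the ring `N[C@@H:9]1[C:1](=O)[CH:4]=[CH:8]1`, and the list of bonds that change. It saw no energy, no distance and no bond order from any calculation.

B: Then read me the structures as drawn.

A: The chain runs from C9 through C8 and C4 to C1. C9 carries the amino group, and C1 carries the oxygen. In the ring, C9 is joined to C1, so the reacting atoms close a ring of four atoms. C9-C1 forms. C9-C8 drops to a single bond. C4-C8 rises to a double bond. C4-C1 drops to a single bond. Nothing breaks.

B: How did the forecaster get from there to a barrier?

A: The forecaster reasoned, mistakenly, that the amino group would push electrons toward C9 and make that carbon the attacking end; in an enamine the donation makes the far carbon, here C8, the nucleophilic one. Having taken C9 for the attacking end, it thought that C1 would be a willing partner, so the encounter should be easy in orbital terms. Against that, the forecaster argued that the same donation would stabilise the open chain. It expected part of that stabilisation to be paid back on the way up, since closure would take C9 out of conjugation. The forecaster weighed the two sides and guessed a barrier of middling height.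

B: And the geometry at the top?

A: The forecaster pictured a chain only partly curled, and it expected the new bond to be still long there. It judged that the geometry would lie between the open chain and the closed ring, so it guessed a central transition state.

B: Now the calculation. What does the saddle point look like?

A: The calculation gives C9-C1 measuring 2.09 Å at the transition state, against C9-C1 measuring 1.58 Å at the product end of the path. The mode that carries the system across has a single imaginary frequency of 634i cm-1.

B: How far has the bonding moved at that point? Say what the measures mean.

A: For that, charges are IAO charges and bond orders are Wiberg bond orders in the IAO basis, at B3LYP-D3(BJ)/def2-SVP. The calculation gives a C9-C1 bond order of 0.42 at the transition state, and C9-C1 stands at 45% of its change in bond order. Around the ring it gives a C9-C8 bond order of 1.27, a C4-C8 bond order of 1.47 and a C4-C1 bond order of 1.32.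

B: Do these changes come in separate phases?

A: By the calculation, along the path the bonds change in one stage.

B: What about the charges on the two carbons that meet?

A: At the start the calculation gives a charge of -0.03 e on C9 at the reactant end of the path and a charge of 0.41 e on C1. At the saddle point it gives a charge of -0.09 e on C9 at the transition state and a charge of 0.33 e on C1.

B: Then the energies. State the convention.

A: For the energies, the level is ωB97M-V/def2-TZVP//B3LYP-D3(BJ)/def2-SVP in the gas phase and the energies are given in electronic energy, unless something else is named; a barrier is counted from the minimum at the reactant end of the path. The calculation gives a barrier of 27.8 kcal/mol in electronic energy above the minimum at the reactant end of the path at ωB97M-V/def2-TZVP//B3LYP-D3(BJ)/def2-SVP in the gas phase. For the step as a whole it gives a reaction energy of 4.4 kcal/mol in electronic energy between the minima at the two ends of the path at ωB97M-V/def2-TZVP//B3LYP-D3(BJ)/def2-SVP in the gas phase.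

B: Take the guesses one at a time. The distance?

A: On the distance, the blind forecast of 2.12 Å for C9-C1 at the transition state came out 0.03 Å too long, which counts as a hit.

B: The place of the saddle point along the path?

A: On that, the blind forecast that the transition state would be central holds: the transition state is central.

B: And the height?

A: On the height, the blind forecast of 18.0 kcal/mol for the barrier in electronic energy above the minimum at the reactant end of the path at ωB97M-V/def2-TZVP//B3LYP-D3(BJ)/def2-SVP in the gas phase came out 9.8 kcal/mol too low.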